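Which two bonds have to be made, and which two broken, between the named atoms of `C1CC[S:3]C1.Fc1cc(F)cc([C:5](=[O:4])[O:2][OH:8])c1>>C1CC[S:3](=[O:8])C1.Fc1cc(F)cc([C:5]([OH:4])=[O:2])c1`? As drawn, from left to right, this step is an oxidation of a sulfide or thiophene at sulfur by a peracid. The two to make are S3-O8 and H8-O4; the two to break are O8-H8 and O8-O2. The sulfur partner, `C1CC[S:3]C1`, is tetrahydrothiophene: a saturated five-membered ring of four methylene carbons and S3, with no substituent on it. S3 is bonded to the two ring carbons beside it and to nothing else as drawn. The other partner, `[O:4]=[C:5]([O:2][OH:8])c1cc(F)cc(F)c1`, is a peracid built on a benzene ring. That ring bears C5 at one carbon and a fluorine on each of the two carbons meta to C5. C5 carries a double bond to O4 and a single bond to O2, and the chain runs on from O2 to O8 and ends at H8. O8 is the outer oxygen of the peroxide link, and it is the atom that S3 takes up. H8 passes from O8 to O4 on the same molecule. C5-O4 drops to a single bond and O2-C5 rises to a double bond. In `[O:8]=[S:3]1CCCC1`, the sulfoxide, S3 now bears O8 as well as its two ring carbons. In `[O:2]=[C:5]([OH:4])c1cc(F)cc(F)c1`, the carboxylic acid, C5 bears O2 as its carbonyl oxygen and O4 as its hydroxyl oxygen, with the former H8 on O4. Both rings and the two fluorines stay as drawn in the reactants. On geometries from B3LYP-D3(BJ)/def2-SVP throughout: electronic energies in the gas phase, with barriers from the complex of the two partners. Counted from the separated molecules this step's barrier at B3LYP-D3(BJ)/def2-SVP is 0.2 kcal/mol: the two first bind to a complex 11.5 kcal/mol below them, and it is from that complex that the climb to the saddle point starts; so the barriers here count from it. The depth of the complex is no sharp number here: in a double-zeta basis close partners borrow each other's basis functions, and that lowers both the complex and the transition state by a few kcal/mol against the separated molecules. Between B3LYP-D3(BJ)/def2-SVP and B3LYP-D3(BJ)/def2-TZVP this step's barrier moves by -3.4 kcal/mol: from 11.7 kcal/mol to 8.3 kcal/mol. The 75 steps of its class computed alike show -3.3 kcal/mol in the median for that change, eight of ten between -4.7 kcal/mol and -2.0 kcal/mol: this step lies inside that span. In eight of ten or more of these steps the class's median, added to the barrier at B3LYP-D3(BJ)/def2-SVP, gave the barrier at B3LYP-D3(BJ)/def2-TZVP to within 1.4 kcal/mol: on a next step of the class computed alike allow for that much. For this step too the sum came within the allowance: 8.4 kcal/mol, 0.1 kcal/mol from its barrier at B3LYP-D3(BJ)/def2-TZVP; taken as it is, the barrier at B3LYP-D3(BJ)/def2-SVP misses that at B3LYP-D3(BJ)/def2-TZVP by 3.4 kcal/mol; this step is itself among the 75 steps counted.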